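What the forecaster had to work with was the pair of drawn structures, the list of bonds that change, and the question asked; no energy, length or bond order from the calculation was available to it. The structures themselves are quickly described: partner A is `C[N:9]=[N+:2]=[N-:4]`, which bears N2, N4 and N9, and partner B is `[CH2:5]=[C:3](C)[N+](=O)[O-]`, which bears C3 and C5. In partner A the three nitrogen atoms stand in a chain, with a methyl group on N9 and the formal negative charge on the terminal N4. In partner B the carbon C3 bears a methyl group and the nitro group, while C5 is an unsubstituted methylene end. The product `C[N:9]1[N:2]=[N:4][CH2:5][C@:3]1(C)[N+](=O)[O-]` is a five-membered ring, and the bonds N9-C3 and N4-C5 are the new bonds that close it.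

From this the forecaster reasoned that the nitro group would draw electron density out of the double bond and make C5 the electrophilic end. It went on to mistake N4 for the nucleophilic end, which in an azide is the substituted nitrogen, here N9, and so reasoned that the N4-C5 contact would be the tighter of the two at the saddle point. The bond N9-C3 was expected to remain distinctly longer there, since the forecaster thought a carbon already carrying two groups a poorer place for bond formation. For the barrier, the forecaster argued that the nitro group should ease the addition by bringing down the acceptor orbital of the alkene. Against this it expected a cost from building a quaternary centre at C3 and from the lost conjugation between nitro group and double bond. With both contacts pictured as still long, the forecaster concluded that the transition state would be early.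

Turning to the optimised saddle point, the reacting atoms form a ring of five atoms, and the path runs in one stage. The geometry there has an N9-C3 distance of 2.16 Å at the transition state. On this contact, the forecast of 2.45 Å for N9-C3 came out 0.29 Å too long. The other contact appears with an N4-C5 distance of 2.03 Å; the forecast of 2.15 Å for N4-C5 came out 0.12 Å too long, which counts as a hit.

How far the bonding has come is a separate question from distance, and it needs a definition: by bond order is meant the Wiberg bond order in the IAO basis, by charge the IAO charge, at B3LYP-D3(BJ)/def2-SVP. In these terms N9-C3 stands at 30% of its change in bond order at the transition state, and N4-C5 stands at 42% of its change in bond order. Across the pair, the two forming bonds have made 36% of their change in bond order on average. The blind forecast that the transition state would be early holds: the saddle point is early.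

The height of the saddle point remains, and a convention comes with it: energies are given in electronic energy at ωB97M-V/def2-TZVP//B3LYP-D3(BJ)/def2-SVP in the gas phase, unless something else is named, and a barrier is counted from the separated molecules. The value depends on the functional and basis set used for the single-point energy: the barrier in electronic energy above the separated molecules in the gas phase, always with the saddle point and the minima on both sides as optimised at B3LYP-D3(BJ)/def2-SVP, comes to 10.3 kcal/mol at B3LYP-D3(BJ)/def2-SVP, 17.8 kcal/mol at M06-2X/def2-TZVP, 15.5 kcal/mol at ωB97X-D/6-311+G(d,p), 14.2 kcal/mol at ωB97X-D/def2-SVP and 16.2 kcal/mol at ωB97M-V/def2-TZVP. For the barrier, the blind forecast of 16.5 kcal/mol for the barrier in electronic energy above the separated molecules at ωB97M-V/def2-TZVP//B3LYP-D3(BJ)/def2-SVP in the gas phase came out 0.3 kcal/mol too high, which counts as a hit.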